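`Brc1ccc([CH2:4][C:8][Cl:7])cc1`

What happens to H4 as it passes from C4 to C8 in this reaction?

Let us begin with the bonds that have to be made and broken: H4-C8 forms, and H4-C4 breaks. Here is the reaction as drawn, with the reacting atoms labelled: `Brc1ccc([CH2:4][C:8][Cl:7])cc1>>Brc1ccc(/[CH:4]=[CH:8]\[Cl:7])cc1`. Read the left side atom by atom. C8 is bonded to Cl7 and to C4 and to nothing else, so it has two neighbours. C4 carries H4, a second hydrogen and the six-membered ring, whose bromine stands opposite the ring carbon attached to C4. Now read the right side. C8 carries Cl7, the former H4 and C4, so it has three neighbours. C4 has lost H4 and keeps its second hydrogen and the ring. C4-C8 rises to a double bond. The ring and its bromine are drawn alike on both sides of the arrow, and H4 is the one atom that moves from one carbon to the other.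

As drawn, from left to right, this step is a 1,2-shift of hydrogen in a singlet carbene.

So much can be read from the drawing. What it leaves open are the heights and the positions along the path: where the transition state lies, how far the bond changes have come there, how high the climb is, and how the energy stands on the other side. For all that comes now, barriers are counted from the minimum at the reactant end of the path; unless something else is named they are given in electronic energy, in the gas phase, at B3LYP-D3(BJ)/def2-SVP. Also, by bond order is meant the Wiberg bond order in the IAO basis. As for the path itself, the path runs in one stage.

Where, then, does the transition state lie? The transition state lies at 49% of the stretch of the path in which the bonds change. Keep your eye on H4 and on its two bonds, H4-C8 and H4-C4. At 49% of the stretch of the path in which the bonds change the electronic energy at B3LYP-D3(BJ)/def2-SVP in the gas phase is 9.6 kcal/mol above the minimum at the reactant end of the path, with H4-C8 at 1.40 Å (bond order 0.37), H4-C4 at 1.26 Å (0.53).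

How far have the bond changes come at that saddle point? Judged by how far the bond changes have come at the transition state, 39% on average (under 40% early, over 60% late), the transition state is early; the per cent of the stretch says where it lies on the way, which is another measure.

How high is the climb to it? The climb comes out as a 9.6 kcal/mol barrier in electronic energy above the minimum at the reactant end of the path at B3LYP-D3(BJ)/def2-SVP in the gas phase, and beside it stands a 10.2 kcal/mol barrier in electronic energy above the minimum at the reactant end of the path at ωB97M-V/def2-TZVP//B3LYP-D3(BJ)/def2-SVP in the gas phase.

Now go on along the path and look at H4-C8 and H4-C4 once more. At 96% of the stretch of the path in which the bonds change the electronic energy at B3LYP-D3(BJ)/def2-SVP in the gas phase is 20.9 kcal/mol below the minimum at the reactant end of the path, with H4-C8 at 1.13 Å (bond order 0.88), H4-C4 at 1.73 Å (0.05). At 96% of that stretch the path is not yet at its end: the energy there lies 43.6 kcal/mol above the minimum at the product end of the path. The step comes with a reaction energy of -64.5 kcal/mol in electronic energy between the minima at the two ends of the path at B3LYP-D3(BJ)/def2-SVP in the gas phase.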